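Student: In `C[C:4](C)=[N+:9]=[CH-:7].C[CH:2]=O>>C[C:2](=O)[C:4](C)(C)[N:9]=[CH2:7]`, how far does the barrier move between two kinds of calculation on the same geometries, and what do I allow for on a next step of this sort?

Tutor: C7-H2 and C4-C2 are the bonds to be made, and C2-H2 is the bond to be broken. Sorted by what happens to the bonds, this step stands with steps that start from two molecules, from a public data set, recomputed alike, in which likewise a carbon-carbon bond forms, a carbon-hydrogen bond forms, a carbon-hydrogen bond breaks and a carbon-nitrogen double bond becomes a single bond. For the class it counts which bonds change and which of them share an atom, nothing else in the molecules; no member has more than 9 non-hydrogen atoms. Now look at the two molecules as drawn. One has a reacting chain of three atoms: C4, N9 and C7. C4 carries two methyl groups and a double bond to N9. N9 carries a formal positive charge and a further double bond, to C7. C7 carries a formal negative charge and one hydrogen. The other molecule is acetaldehyde, whose carbonyl carbon C2 carries a methyl group, the oxygen and H2. H2 passes from C2 to C7, and C2 takes up C4 in its place. C4-N9 drops to a single bond. What is new in the product is a ketone joined to nitrogen through C4: C2 now bears its methyl group, the oxygen and C4, C4 bears two methyl groups, C2 and N9, and C7 is a methylene end with two hydrogens. N9 and C7 have lost their formal charges.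

Counted from the separated molecules: electronic energies, gas phase, geometries from B3LYP-D3(BJ)/def2-SVP throughout. Between M06-2X/def2-TZVP and ωB97M-V/def2-TZVP this step's barrier moves by -0.9 kcal/mol: from 21.8 kcal/mol to 20.9 kcal/mol. Over 54 steps of the class, computed alike, that change has a median of -1.4 kcal/mol; its middle eight tenths run from -2.1 kcal/mol to -0.5 kcal/mol: this step lies inside that span. What carries over to a next step computed alike is the barrier at M06-2X/def2-TZVP plus the class's median, with an allowance of 0.9 kcal/mol, as an estimate of the barrier at ωB97M-V/def2-TZVP: eight of ten or more of the counted steps lay inside. If nothing is added, this step's barrier at M06-2X/def2-TZVP is 0.9 kcal/mol off the one at ωB97M-V/def2-TZVP; the sum with the median, 20.4 kcal/mol, is 0.5 kcal/mol off, within the allowance. This step is itself among the 54 steps counted.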